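The bond to be made in `C[c:8]1o[c:6](N)[c:5](C)[c:2]1C>>C[C@@:8]12O[C@:6]1(N)[C:5](C)=[C:2]2C` is C6-C8, and the bonds that change in order are C6-C5, C5-C2 and C8-C2. By its class are meant the steps of two public data sets, computed anew, that share its pattern of bonds formed, broken and changed in order between the same elements. The reactant `C[c:8]1o[c:6](N)[c:5](C)[c:2]1C` is a furan with a substituent on each of its four ring carbons. Its five-membered ring runs from the oxygen to C8, then C2, C5 and C6, and closes on the oxygen again. In the Kekulé form, C8-C2 and C6-C5 are the two carbon-carbon double bonds, and the single bond C5-C2 joins them. C8 carries a methyl group and C6 carries an amino group, and each of these two carbons is bonded to the ring oxygen. C5 and C2 each carry one methyl group. The new bond therefore links the two carbons on either side of the oxygen. Reactant and product are neutral isomers. The amino group keeps both of its hydrogens, and the three methyl groups stay on their carbons. In the step, C6-C5 drops to a single bond, C8-C2 drops to a single bond, and C5-C2 rises to a double bond. Both carbon-oxygen bonds of the ring persist, and the step breaks no bond outright. The product `C[C:2]1=[C:5](C)[C@@:6]2(N)O[C@@:8]12C` is bicyclic: C6-C8 closes a three-membered epoxide ring with the oxygen and a four-membered cyclobutene ring through C5 and C2, and the two rings share the new bond. C6 now bears the oxygen, the amino group, C5 and C8, while C8 bears the oxygen, its methyl group, C2 and C6.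

The geometries come from B3LYP-D3(BJ)/def2-SVP; the barriers, electronic energies in the gas phase, count from the minimum at the reactant end of the path. From M06-2X/def2-TZVP to ωB97M-V/def2-TZVP this step's barrier goes from 87.3 kcal/mol to 86.4 kcal/mol: by -0.9 kcal/mol. Eight of ten of the 59 steps of its class computed alike show a move between -2.1 kcal/mol and -0.6 kcal/mol, with a median of -1.2 kcal/mol: this step lies inside that span. A next step of this class computed alike: its barrier at M06-2X/def2-TZVP plus the class's median, give or take 0.9 kcal/mol, is what to expect at ωB97M-V/def2-TZVP: it held in eight of ten or more of these steps. On this step itself 87.3 kcal/mol with the median added gives 86.1 kcal/mol, 0.3 kcal/mol from the 86.4 kcal/mol at ωB97M-V/def2-TZVP: within that allowance; taken as it is, the barrier at M06-2X/def2-TZVP misses that at ωB97M-V/def2-TZVP by 0.9 kcal/mol; this step is itself among the 59 steps counted.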